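`O=C(C(F)(F)F)[C@@H:9]1[CH2:4][C@@H:2]2[CH:8]=[CH:1][C@H:3]1[CH:7]=[CH:6]2>>O=C(C(F)(F)F)[CH:9]=[CH2:4].[cH:2]1[cH:8][cH:1][cH:3][cH:7][cH:6]1`

`Brc1ccc([C@@H:9]2[CH2:4][C@H:2]3[CH:8]=[CH:1][C@@H:3]2[CH:7]=[CH:6]3)cc1>>Brc1ccc([CH:9]=[CH2:4])cc1.[cH:2]1[cH:8][cH:1][cH:3][cH:7][cH:6]1`

Each of the two reactions drawn here, read from left to right, is a retro-Diels-Alder loss of an alkene from a bicyclooctadiene to an arene.

Common to the trifluoroacetyl member and the 4-bromophenyl member are the bicyclic core and the labelling of its atoms. C2 and C3 are the bridgehead carbons, and three bridges span them: C8 and C1, joined by a double bond; C6 and C7, joined by a double bond; and the saturated pair C4 and C9. C4 is a methylene carbon, and C9 carries one hydrogen and the varied group. In both members the same two bonds break, C2-C4 and C3-C9, and no new bond joins atoms that were apart. C9-C4, a single bond in the reactant, rises to a double bond. C2, C8, C1, C3, C7 and C6 leave as benzene, the same product in both reactions. The one change between the members is the group on C9, and C9 is itself a reacting atom: it loses its bond to C3. In the trifluoroacetyl member, C9 is bonded to a carbonyl carbon that also carries a trifluoromethyl group. In the 4-bromophenyl member, C9 is bonded to a benzene ring with bromine on the ring carbon opposite that attachment. The alkene from the trifluoroacetyl member is a trifluoromethyl vinyl ketone, and the alkene from the 4-bromophenyl member is a styrene with bromine on its ring; in each, C9 bears the group and C4 is the methylene end.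

Both levels use one set of geometries, optimised at B3LYP-D3(BJ)/def2-SVP; a barrier means, for both members, the height above the reactant at its lowest located minimum; no lower barrier is named where the two lie within 1.0 kcal/mol; every barrier below is an electronic energy in the gas phase.

The trifluoroacetyl member's barrier stands at 23.4 kcal/mol and the 4-bromophenyl member's at 27.9 kcal/mol at M06-2X/def2-TZVP; the trifluoroacetyl member's is the lower by 4.5 kcal/mol.

At ωB97M-V/def2-TZVP the barrier is 26.8 kcal/mol for the trifluoroacetyl member and 31.7 kcal/mol for the 4-bromophenyl member: the trifluoroacetyl member has the lower barrier, by 4.9 kcal/mol.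

The barriers move by +3.4 kcal/mol for the trifluoroacetyl member and by +3.8 kcal/mol for the 4-bromophenyl member between M06-2X/def2-TZVP and ωB97M-V/def2-TZVP; taken as the 4-bromophenyl member's barrier less the trifluoroacetyl member's, the gap is +4.5 kcal/mol at M06-2X/def2-TZVP and +4.9 kcal/mol at ωB97M-V/def2-TZVP, a move of 0.4 kcal/mol.

For the 86 pairs counted in this class, which 83 reactions make up, barriers move by 3.2 kcal/mol in the median, gaps by 0.1 kcal/mol, each taken without its sign; in eight of ten pairs the gap moves by 0.3 kcal/mol at most; 38 of the pairs have a gap that is called at M06-2X/def2-TZVP: at ωB97M-V/def2-TZVP the order is kept in 35 of these, turned round in none and too close to call in 3; this pair is one of those counted.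

If a further pair of this class is in question, take the gap at M06-2X/def2-TZVP as the estimate of the gap at ωB97M-V/def2-TZVP, usually to within 0.3 kcal/mol; a single barrier is another matter: its median move, 3.2 kcal/mol, is at least twice the gap's, 0.1 kcal/mol; none of these numbers says how accurate either level is.

This pair's gap moves by 0.4 kcal/mol, beyond the allowance of 0.3 kcal/mol; and the order stands: the lower barrier is the trifluoroacetyl member's at M06-2X/def2-TZVP and at ωB97M-V/def2-TZVP.

How often such an estimate holds was counted on some computed cases of the class; for further cases it may hold less often.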